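A: Start with the bonds. In `Cn1cn[cH:3][cH:4]1` the hydrogen H3 stands on C3, and in `CN1C=[N+]=[C-:3][CH2:4]1` it stands on the neighbouring carbon C4. C3-H3 breaks and C4-H3 forms, all in the same step.

B: Read me the product as drawn.

A: C4 becomes a saturated carbon with two hydrogens, next to the nitrogen that bears the methyl group. C3 keeps no hydrogen and is drawn with a negative formal charge. The ring nitrogen beside it is drawn with a positive formal charge and two double bonds. The five-membered ring itself stays closed.

B: And the hydrogen on its way?

A: At the saddle point the reacting atoms H3, C3 and C4 form a ring of three atoms.

B: Then my questions. How high is the barrier for such a shift between neighbouring carbons? How does the number differ when the energy is taken at other levels? What is the convention?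

A: For everything that comes now, the level is B3LYP-D3(BJ)/def2-SVP in the gas phase and the energies are given in electronic energy, unless something else is named; a barrier is counted from the minimum at the reactant end of the path. The saddle point and the minima on both sides were optimised there, and the other levels are single points on those structures.

B: The geometry's own value, please.

A: The optimisation itself yields a barrier in electronic energy above the minimum at the reactant end of the path at B3LYP-D3(BJ)/def2-SVP in the gas phase that comes to 82.8 kcal/mol.

B: Now the same without the dispersion term.

A: That single point has a barrier in electronic energy above the minimum at the reactant end of the path at B3LYP/def2-SVP//B3LYP-D3(BJ)/def2-SVP in the gas phase that comes to 82.8 kcal/mol.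

B: Next the two levels with the other basis set.

A: One of them returns a barrier in electronic energy above the minimum at the reactant end of the path at M06-2X/def2-TZVP//B3LYP-D3(BJ)/def2-SVP in the gas phase that comes to 80.8 kcal/mol.

B: And the other?

A: There the calculation finds a barrier in electronic energy above the minimum at the reactant end of the path at ωB97M-V/def2-TZVP//B3LYP-D3(BJ)/def2-SVP in the gas phase that comes to 78.6 kcal/mol.

B: What does the product cost against the reactant?

A: At the geometry's own level the step comes with a reaction energy of 71.6 kcal/mol in electronic energy between the minima at the two ends of the path at B3LYP-D3(BJ)/def2-SVP in the gas phase. Next stands a reaction energy of 71.8 kcal/mol in electronic energy between the minima at the two ends of the path at B3LYP/def2-SVP//B3LYP-D3(BJ)/def2-SVP in the gas phase.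

B: And the remaining two?

A: In the same order, they have a reaction energy of 70.5 kcal/mol in electronic energy between the minima at the two ends of the path at M06-2X/def2-TZVP//B3LYP-D3(BJ)/def2-SVP in the gas phase and a reaction energy of 67.5 kcal/mol in electronic energy between the minima at the two ends of the path at ωB97M-V/def2-TZVP//B3LYP-D3(BJ)/def2-SVP in the gas phase.

B: Now the shifts of the barrier, in the same order of levels.

A: In electronic energy in the gas phase, the change from B3LYP-D3(BJ)/def2-SVP to B3LYP/def2-SVP//B3LYP-D3(BJ)/def2-SVP moves the barrier, counted from the minimum at the reactant end of the path, by 0.0 kcal/mol, which counts as about the same.

B: Go on.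

A: In electronic energy in the gas phase, the change from B3LYP-D3(BJ)/def2-SVP to M06-2X/def2-TZVP//B3LYP-D3(BJ)/def2-SVP lowers the barrier, counted from the minimum at the reactant end of the path, by 2.0 kcal/mol.

B: And the last level?

A: In electronic energy in the gas phase, the change from B3LYP-D3(BJ)/def2-SVP to ωB97M-V/def2-TZVP//B3LYP-D3(BJ)/def2-SVP lowers the barrier, counted from the minimum at the reactant end of the path, by 4.2 kcal/mol.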